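What can be read from the drawing alone, and what stays hidden? The forecaster had the structures of this step and the bonds that change. No energy, length or charge from the calculation reached it. The step as drawn is `O=S(=O)(c1ccccc1)[CH:8]=[N+:6]=[N-:4].c1coc([C:9]#[CH:5])n1>>O=S(=O)(c1ccccc1)[C@@H:8]1[N:6]=[N:4][C:9](c2ncco2)=[CH:5]1`.

The step drawn here, read from left to right, is a 1,3-dipolar cycloaddition of a diazo compound to an alkyne.

Partner A is `[N-:4]=[N+:6]=[CH:8]S(=O)(=O)c1ccccc1`, which bears N4, N6 and C8, and partner B is `[CH:5]#[C:9]c1ncco1`, which bears C5 and C9.

Which atoms meet? C8 carries a hydrogen and the phenylsulfonyl group, and it stands at one end of the chain C8, N6, N4. C9 carries the oxazole ring, and C5 is the terminal carbon of the triple bond. Two bonds form, C8-C5 and N4-C9. They close a ring of five atoms: C8, N6, N4, C9 and C5. C8-N6 drops to a single bond. In the product, N4 and N6 are joined by a double bond, as are C9 and C5, and C8 keeps its hydrogen and its sulfonyl group.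

How should the two new bonds differ? The forecaster reasoned that the phenylsulfonyl group would pull electron density away from C8. The forecaster mistakenly took that pull to make C8 the electrophilic end of the dipole and leave N4 as the softer end, though in a diazo compound the carbon is the nucleophilic end. The oxazole ring should stabilise positive character at C9, and C5 should accept an electrophile most readily. The forecaster concluded that C8-C5 would be the primary contact and that N4-C9 would trail it at the saddle point.

How high should the step stand, and where on the path should its saddle point lie? The forecaster judged that the alkyne would be a modest dipolarophile. It also judged that the diazo compound would be only moderately reactive despite its sulfonyl group. The forecaster inferred that the barrier would lie between those of strongly polarised partners and of unactivated alkenes. A strongly exothermic step with long forming bonds was expected, and the forecaster concluded that the transition state would sit early on the path.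

How long are the forming bonds at the saddle point? The optimised structure has C8-C5 measuring 2.14 Å at the transition state. The forecast of 2.22 Å for C8-C5 came out 0.08 Å too long, which counts as a hit. The other forming bond shows N4-C9 measuring 2.51 Å. The forecast of 2.55 Å for N4-C9 came out 0.04 Å too long, which counts as a hit. Beside these stand the values of the product, C8-C5 measuring 1.47 Å at the product end of the path and N4-C9 measuring 1.43 Å.

How far have the bonds come in electronic terms? For this question, charges are IAO charges and bond orders are Wiberg bond orders in the IAO basis, at B3LYP-D3(BJ)/def2-SVP. The forming bonds stand at a C8-C5 bond order of 0.35 at the transition state and an N4-C9 bond order of 0.19. Elsewhere in the ring of reacting atoms the structure has a C8-N6 bond order of 1.29, a C5-C9 bond order of 2.49 and an N4-N6 bond order of 2.31. C8-C5 has made 33% of its change in bond order, and N4-C9 has made 17% of its change in bond order. The two forming bonds have made 25% of their change in bond order on average. The blind forecast that the transition state would be early holds: this is an early transition state. At the transition state, C8-C5 is further along than N4-C9. The path has a single stage.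

Now the energies, whose convention must be fixed before any of them is named. Barriers are counted from the separated molecules; unless something else is named they are given in electronic energy, in the gas phase, at ωB97M-V/def2-TZVP//B3LYP-D3(BJ)/def2-SVP.

Which way does charge pass between the partners? Partner A has given up 0.12 e of charge at the transition state, and partner B has taken up 0.12 e of charge at the transition state. The orbitals of the separate partners come next. Partner A has the HOMO of partner A at -7.0 eV at B3LYP-D3(BJ)/def2-SVP and the LUMO of partner A at -2.5 eV at B3LYP-D3(BJ)/def2-SVP. Partner B has the HOMO of partner B at -6.8 eV at B3LYP-D3(BJ)/def2-SVP and the LUMO of partner B at -1.3 eV at B3LYP-D3(BJ)/def2-SVP. The gap from the HOMO of partner B to the LUMO of partner A at B3LYP-D3(BJ)/def2-SVP, 4.3 eV, is smaller than the gap from the HOMO of partner A to the LUMO of partner B at B3LYP-D3(BJ)/def2-SVP, 5.6 eV.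

What separates the two ends of the step? The calculation gives a reaction energy of -58.4 kcal/mol in electronic energy between the separate, relaxed molecules of the two sides at ωB97M-V/def2-TZVP//B3LYP-D3(BJ)/def2-SVP in the gas phase.

What does it cost to reach the saddle point? The price of distortion comes first: the electronic distortion energy of partner A at B3LYP-D3(BJ)/def2-SVP in the gas phase, 17.8 kcal/mol, is larger than that of partner B, 7.5 kcal/mol. Contact between the two partners brings an electronic interaction energy of -17.0 kcal/mol between the two distorted partners at the transition state at B3LYP-D3(BJ)/def2-SVP in the gas phase. The 17.8 kcal/mol of electronic energy to distort partner A, the 7.5 kcal/mol of electronic energy to distort partner B and the electronic interaction energy of -17.0 kcal/mol between them add up to the barrier of 8.3 kcal/mol in electronic energy above the separated molecules at B3LYP-D3(BJ)/def2-SVP in the gas phase.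

The last question is the height of the step under the convention named above. The calculation arrives at a barrier in electronic energy above the separated molecules at ωB97M-V/def2-TZVP//B3LYP-D3(BJ)/def2-SVP in the gas phase that comes to 15.3 kcal/mol. The blind forecast of 19.5 kcal/mol for the barrier in electronic energy above the separated molecules at ωB97M-V/def2-TZVP//B3LYP-D3(BJ)/def2-SVP in the gas phase came out 4.2 kcal/mol too high.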